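At the reactant end of the path, before any bond has started to change, there is a single molecule, `CC(=O)N(C)CCOC=O`. The step as drawn, with its reacting atoms labelled, is `CC(=O)N(C)[CH2:5][CH2:7][O:1][CH:9]=[O:3]>>CC(=O)N(C)[CH:5]=[CH2:7].[O:1]=[CH:9][OH:3]`. The step drawn here, read from left to right, is an ester pyrolysis (syn elimination of an acid from a carboxylic or carbonic ester).

The reactant is a formate ester whose oxygen is linked through a chain of two methylene carbons to an amide nitrogen. That nitrogen carries a methyl group and an acetyl group, and its third bond goes to C5. C5 holds H5 and one further hydrogen, and it is bonded to C7, the other methylene carbon. C7 carries two hydrogens and is bonded to the ester oxygen O1. O1 is bonded to the formyl carbon C9, and C9 carries one hydrogen and is double-bonded to the carbonyl oxygen O3.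

Read along the chain, the reacting atoms are H5, C5, C7, O1, C9 and O3, and at the saddle point these six form a ring. One bond forms, H5-O3, as the hydrogen passes from carbon to the carbonyl oxygen. Two bonds break: H5-C5 and C7-O1. The remaining three bonds of the ring change in order: C5-C7 rises to a double bond, O1-C9 rises to a double bond, and C9-O3 drops to a single bond.

The hydrogen H5 therefore leaves the carbon that bears the amide nitrogen, while the oxygen O1 leaves the neighbouring carbon, which bears only hydrogens besides. The acetyl and methyl groups stay on the nitrogen throughout the step as drawn, and the hydrogen on C9 stays in place.

Two molecules result. C5 and C7 become the vinyl group of the amide `[CH2:7]=[CH:5]N(C)C(C)=O`, with C5 still bonded to the nitrogen and C7 a terminal methylene carbon. The other product is formic acid, `[O:1]=[CH:9][OH:3]`. In it the two oxygens have exchanged their roles: O1, the ester oxygen of the reactant, is now the carbonyl oxygen, and O3, the carbonyl oxygen of the reactant, is now the hydroxyl oxygen bearing H5.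

A bond's progress is the share made of its change in Wiberg bond order from end to end of the path; the energies, electronic, in the gas phase, at B3LYP-D3(BJ)/def2-SVP, count from the minimum at the reactant end of the path. This step's barrier is 52.0 kcal/mol and its reaction energy +4.7 kcal/mol. The saddle point in numbers: H5-O3 1.32 Å (bond order 0.36), H5-C5 1.32 Å (bond order 0.46) and C7-O1 2.04 Å (bond order 0.35). On the mean the three forming and breaking bonds have come 53% of their way at the saddle point; the 208 steps of its class computed alike show a median of 53%, eight of ten between 50% and 55%: this step lies inside that span. These steps split at their median reaction energy, +8.8 kcal/mol: the less uphill half has its saddle points at a median of 52%, the other half at 53%: within a point of each other: in this class the two halves do not part; this step is of the less uphill half. Three classes, computed alike and ordered by their median reaction energies, each with that median and, behind it, the median of how far the bonds have come at its saddle points: 382 steps of the kind a 1,3-dipolar cycloaddition of a nitrile sulfide to an alkyne: -75.1 kcal/mol, 18%; 97 steps of the kind a ring closure of an N-acyl nitrile imine to a 1,3,4-oxadiazole: -31.8 kcal/mol, 16%; this step's own class, 208 steps: +8.8 kcal/mol, 53%. Within 3 points of the median of this step's class: there lie eight of ten or more of its steps, and so much a next step of the class has to allow for. At the more reliable ωB97M-V/def2-TZVP the median reaction energy for the 1,3-dipolar cycloaddition of a nitrile sulfide to an alkyne would be about -83 kcal/mol in place of -75.1 kcal/mol. At ωB97M-V/def2-TZVP the median reaction energy for the ring closure of an N-acyl nitrile imine to a 1,3,4-oxadiazole would be about -41 kcal/mol in place of -31.8 kcal/mol.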